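`C[C@:1]1([CH:4]=O)[CH:8]=[CH:5][CH:7]=[C:9]1c1ccc(Cl)cc1`

One bond to make, C4-C8, and one bond to break, C4-C1: those two are the heart of `C[C@:1]1([CH:4]=O)[CH:8]=[CH:5][CH:7]=[C:9]1c1ccc(Cl)cc1>>C[C:1]1=[C:9](c2ccc(Cl)cc2)[CH:7]=[CH:5][C@@H:8]1[CH:4]=O`. C4 is the formyl carbon, and in the starting material it hangs on C1, a ring carbon that also carries the methyl group. The ring has five members, C1, C8, C5, C7 and C9. C1 is its saturated carbon, with four carbon neighbours: the methyl carbon, C4, C8 and C9. The two ring double bonds are C8-C5 and C7-C9. C9 carries the chlorophenyl group, while C8, C5 and C7 each carry one hydrogen. C8 is a direct neighbour of C1, so the formyl group travels a single ring position and ends up on a carbon that was part of a double bond. The ring keeps its five atoms, and the formyl group stays whole.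

The rest of the ring has to change with it. On the product side C1 has three neighbours and C8 has four, counting its hydrogen. C1-C9 rises to a double bond, and so does C5-C7. In exchange, C8-C5 drops to a single bond, and so does C7-C9. The ring ends up with two double bonds again, in new places. In the product a double bond joins C1 and C9, with the methyl group on one end and the chlorophenyl group on the other, and C8 is now the saturated ring carbon, bearing the formyl group and a hydrogen. As drawn, C1 is the stereocentre of the reactant and C8 that of the product. All of this belongs to the same step, and each hydrogen stays on its carbon.

How high is the pass for carrying C4 from C1 over to C8?

No structure was relaxed in a solvent: each number there rests on single points at the gas-phase geometries and is set against the gas phase; energies are electronic, at B3LYP-D3(BJ)/def2-SVP, the barrier counted from the minimum at the reactant end of the path; 0.5 kcal/mol or less counts as about the same. For this shift of the formyl group, the calculation finds a barrier of 15.3 kcal/mol in the gas phase. For acetonitrile, the conductor-like model raises the barrier by 0.2 kcal/mol; SMD lowers it by 0.1 kcal/mol: both count as about the same as in the gas phase. The methyl group stays on C1 and the chlorophenyl group on C9 throughout the step. For toluene, the conductor-like model raises the barrier by 0.1 kcal/mol; SMD lowers it by 0.3 kcal/mol: both count as about the same as in the gas phase. Acetonitrile and toluene leave the barrier about where the other does, 0.1 kcal/mol apart, both in the conductor-like model. Charges are IAO charges. The labelled atoms are the formyl carbon C4 and the ring carbons C1, C5, C7, C8 and C9; at them C4-C8 forms, C4-C1 breaks, C1-C9 and C5-C7 rise to double bonds, and C8-C5 and C7-C9 drop to single bonds. At the transition state the labelled atoms bear about as much charge, signs aside, as at the reactant end of the path. In every 100 steps computed alike whose labelled atoms bear about as much charge, signs aside, at the transition state, acetonitrile in the conductor-like model lowers the barrier in 46, raises it in 18 and leaves it about the same in 36: this step belongs to the 36 with about the same barrier; in SMD acetonitrile leaves this step's barrier about the same.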